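Question: for the fragmentation `C=[C:5]1[NH:8][C:9](=O)O[C:4]1(C)C>>C[C:4]1(C)O[C:9]1=O.C=[C:5]=[NH:8]`, which bonds change, what does the saddle point look like, and how high is the barrier?

The reactant `C=[C:5]1[NH:8][C:9](=O)O[C:4]1(C)C` is a five-membered ring. C4 carries two methyl groups and sits between the ring oxygen and C5. C5 bears an exocyclic methylene group and is bonded to N8, which holds one hydrogen. C9 is the carbonyl carbon, placed between N8 and the ring oxygen. The products are `C[C:4]1(C)O[C:9]1=O`, a three-membered ring of C4, the ring oxygen and C9, and `C=[C:5]=[NH:8]`, in which the methylene carbon, C5 and N8 stand in a row. Setting the two sides next to each other, C4-C9 forms, C4-C5 breaks and N8-C9 breaks. N8-C5 rises to a double bond. The reacting atoms C4, C5, N8 and C9 make up a ring of four atoms at the transition state.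

What would one expect from the drawings alone? The forecaster reasoned that three bonds changing at once would demand heavy distortion of the ring. It reasoned that both products should be unstable species, while the reactant should profit from delocalisation over N8, C9 and the carbonyl oxygen. The forecaster concluded that the step should cost a great deal of energy. The forecaster argued that the two methyl groups and the ring oxygen would support cationic character at C4 as its bond to C5 loosens, so that C4 should already hold real bonding to C9 at the saddle point. The forecaster thought that the bond from N8 to C9 would be shielded by delocalisation with the carbonyl oxygen, and it expected that bond to be only slightly stretched there.

Now the geometry of the saddle point. The calculation gives 1.78 Å for C4-C9 and 2.53 Å for C4-C5 and 1.50 Å for N8-C9 at the transition state. On the forming bond, the forecast of 2.05 Å for C4-C9 came out 0.27 Å too long. On the breaking bond to nitrogen, the forecast of 1.75 Å for N8-C9 came out 0.25 Å too long.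

How far has each bond come? A word on definitions is needed here: charges are IAO charges and bond orders are Wiberg bond orders in the IAO basis, at B3LYP-D3(BJ)/def2-SVP on the data set's geometries. On the forming bond, C4-C9 has made 51% of its change in bond order at the transition state. On the two breaking bonds, C4-C5 has made 82% of its change in bond order, and N8-C9 has made 28% of its change in bond order. On which bond is further along: the blind forecast that C4-C9 would be further along than N8-C9 at the transition state holds: C4-C9 is further along than N8-C9 at the transition state. The calculation also finds that C4-C5 is further along than C4-C9 at the transition state. For the bond inside the nitrogen fragment it gives a bond order of 1.65 for N8-C5 at the transition state. How evenly the changes are spread is expressed by a synchronicity of 0.73 at the transition state. As to where the transition state stands between the two sides, the saddle point is central.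

Where does charge sit in the four-membered ring of reacting atoms? The calculation gives a charge of 0.08 e on C4 at the transition state and a charge of 0.53 e on C9.

Only now the energies, with their convention: what follows is electronic energy at B3LYP-D3/TZVP in the gas phase wherever nothing else is named, with each barrier counted from the reactant as the data set optimised it on its own. The energies are the RGD1 data set's own, at B3LYP-D3/TZVP; the set assigned the saddle point to this reaction with a trained classifier and reports no path followed from it at a DFT level; bond orders and charges are ours, at B3LYP-D3(BJ)/def2-SVP on the data set's geometries. For the climb the calculation gives a 117.5 kcal/mol barrier in electronic energy at B3LYP-D3/TZVP in the gas phase (above the reactant as the data set optimised it on its own). Against that number, the blind forecast of 65.0 kcal/mol for the barrier in electronic energy at B3LYP-D3/TZVP in the gas phase (above the reactant as the data set optimised it on its own) came out 52.5 kcal/mol too low. Comparing the two sides, the calculation gives a reaction energy of 65.8 kcal/mol in electronic energy at B3LYP-D3/TZVP in the gas phase (between the molecules of the two sides, each as the data set optimised it on its own). For the way back it gives a 51.7 kcal/mol reverse barrier in electronic energy at B3LYP-D3/TZVP in the gas phase (above the separate products, each as the data set optimised it on its own).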